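`FC(F)(F)OC[C:3]#[CH:4].C[B:9](C)[Cl:8]`

On the alkyne, the terminal carbon C4 carries one hydrogen, and the internal carbon C3 carries a methylene group whose oxygen bears a trifluoromethyl group. On the other partner, boron B9 carries two methyl groups and the chlorine Cl8. The step as drawn is `FC(F)(F)OC[C:3]#[CH:4].C[B:9](C)[Cl:8]>>C[B:9](C)/[CH:4]=[C:3](/COC(F)(F)F)[Cl:8]`.

The step drawn here, read from left to right, is a haloboration of an alkyne, boron and the halogen adding to one side over four centres.

The four reacting atoms are C3, C4, B9 and Cl8. Two bonds form, C4-B9 and C3-Cl8, and B9-Cl8 breaks. C4-C3 is a triple bond on the left and a double bond on the right. As drawn, B9 and Cl8 lie on the same side of that double bond, while the hydrogen stays on C4 and the methylene group on C3.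

The saddle point of this step and the minima on both sides were optimised at B3LYP-D3(BJ)/def2-SVP, in the gas phase; each other level named here is a single point on those geometries. How high is the barrier at the level of the geometry, what is the reaction energy, and how far do these numbers differ from level to level?

Unless something else is named, barriers are counted from the separated molecules and given in electronic energy, in the gas phase, at B3LYP-D3(BJ)/def2-SVP. The calculation assigns the step a 14.3 kcal/mol barrier at B3LYP-D3(BJ)/def2-SVP in the gas phase, in electronic energy, above the separated molecules. The two sides are separated by a -18.7 kcal/mol reaction energy at B3LYP-D3(BJ)/def2-SVP in the gas phase, in electronic energy, between the separate, relaxed molecules of the two sides.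

The next single point keeps the basis set and leaves out the dispersion term. It yields a 21.1 kcal/mol barrier at B3LYP/def2-SVP//B3LYP-D3(BJ)/def2-SVP in the gas phase, in electronic energy, above the separated molecules. For the two sides, this single point comes to a -12.8 kcal/mol reaction energy at B3LYP/def2-SVP//B3LYP-D3(BJ)/def2-SVP in the gas phase, in electronic energy, between the separate, relaxed molecules of the two sides. At B3LYP-D3(BJ)/def2-SVP, in electronic energy, the D3(BJ) dispersion term lowers the barrier, counted from the separated molecules, by 6.8 kcal/mol.

Then the dispersion term is back and only the basis set is changed. The computed climb is now a 13.2 kcal/mol barrier at B3LYP-D3(BJ)/6-31G(d)//B3LYP-D3(BJ)/def2-SVP in the gas phase, in electronic energy, above the separated molecules. Beside it stands a -19.5 kcal/mol reaction energy at B3LYP-D3(BJ)/6-31G(d)//B3LYP-D3(BJ)/def2-SVP in the gas phase, in electronic energy, between the separate, relaxed molecules of the two sides. Set against B3LYP-D3(BJ)/def2-SVP, B3LYP-D3(BJ)/6-31G(d)//B3LYP-D3(BJ)/def2-SVP lowers the barrier, counted from the separated molecules, by 1.1 kcal/mol; both barriers are in electronic energy in the gas phase.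

The remaining single point changes both the functional and the basis set. Its result for the climb is a 19.8 kcal/mol barrier at ωB97X-D/def2-TZVP//B3LYP-D3(BJ)/def2-SVP in the gas phase, in electronic energy, above the separated molecules. For the two sides it provides a -16.2 kcal/mol reaction energy at ωB97X-D/def2-TZVP//B3LYP-D3(BJ)/def2-SVP in the gas phase, in electronic energy, between the separate, relaxed molecules of the two sides. Set against B3LYP-D3(BJ)/def2-SVP, ωB97X-D/def2-TZVP//B3LYP-D3(BJ)/def2-SVP raises the barrier, counted from the separated molecules, by 5.5 kcal/mol; both barriers are in electronic energy in the gas phase.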